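`CC(C)(c1c(F)c(F)c(F)c(F)c1F)[C:4]#[CH:2].C[S:3][OH:6]`

The bonds C2-H6, C4-S3 and O6-H6 are the ones at issue in `CC(C)(c1c(F)c(F)c(F)c(F)c1F)[C:4]#[CH:2].C[S:3][OH:6]>>CC(C)(c1c(F)c(F)c(F)c(F)c1F)[C:4](=[CH2:2])[S@@:3](C)=[O:6]`. As drawn, from left to right, this step is a syn addition of a sulfenic acid to an alkyne over five centres, giving the vinyl sulfoxide.

Which of these are made and which are broken? C2-H6 and C4-S3 form and O6-H6 breaks, in the same step. H6 passes from O6 to C2.

What are the two molecules? The first is a terminal alkyne: C2 carries one hydrogen and is joined to C4 by a triple bond. C4 is bonded to a carbon that bears two methyl groups and a benzene ring, and the other five positions of that ring each carry a fluorine atom. The second is the sulfenic acid, the smaller partner: S3 carries a methyl group and O6, and O6 carries H6.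

What stands at the reacting atoms in the product? C4 holds S3 and the carbon with the two methyl groups and the fluorinated ring. C2 is a methylene end, with the former H6 and the hydrogen it had in the alkyne. C2-C4 is drawn as a triple bond on the left and as a double bond on the right.

And at sulfur? S3 carries the methyl group, O6 and C4, and it is drawn as a stereocentre. The sulfur-oxygen bond is drawn single in the acid and double in the sulfoxide.

The barriers told here are electronic energies, all at B3LYP-D3(BJ)/def2-SVP; the structures are the gas-phase ones throughout, and a solvent model is laid on them in single-point calculations; barriers are heights above the separated molecules. From the gas phase to a conductor-like polarizable continuum model of acetonitrile this step's barrier goes from 3.6 kcal/mol to 6.4 kcal/mol; that makes a shift of +2.8 kcal/mol. With 338 steps of this class counted, the shifts centre on a median of +3.0 kcal/mol, with eight of ten inside +2.3 kcal/mol to +3.7 kcal/mol; this step belongs to those counted and lies within that span. As for a further step of this class, the class's rule gives that step's barrier in the conductor-like model of acetonitrile as the one in the gas phase plus 3.0 kcal/mol, plus or minus 0.7 kcal/mol (so far does the span reach from its median); the margin is on the shift alone, not on how true the continuum model is. Taking this step as the case, 3.6 kcal/mol plus 3.0 kcal/mol is 6.6 kcal/mol; computed in the conductor-like model of acetonitrile, the barrier is 6.4 kcal/mol, and that leaves 0.2 kcal/mol, inside the margin; with nothing added the gap would be 2.8 kcal/mol.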